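Which bonds change in this step, and what can it tell me about a further step of the same class?

Let us begin at the drawing, `C[C:5](=[S:3])[O:1][c:9]1ccc(-c2cc(F)cc(F)c2)cc1>>C[C:5]([S:3][c:9]1ccc(-c2cc(F)cc(F)c2)cc1)=[O:1]`, and with the groups around the reacting atoms. On the left, C5 carries a methyl group, a double bond to S3 and a single bond to O1, and O1 links C5 to C9, a carbon of a benzene ring. As drawn, from left to right, this step is a 1,3 shift of an aryl group from oxygen to sulfur in O-aryl thiono compounds.

The left-hand molecule is an aryl ester of thionoacetic acid, and its sulfur, S3, is a terminal atom bonded to C5 alone. The right-hand molecule is an aryl thiol ester of acetic acid, with an acetyl group on sulfur. In it, O1 is the terminal atom, bonded to C5 alone, and S3 bridges C5 and C9. On the product side, C9-S3 is the new bond, joining the ring carbon to sulfur. C9-O1 is lost. Within the three-atom unit of O1, C5 and S3, O1-C5 rises to a double bond and C5-S3 drops to a single bond. The two ring positions flanking C9 each carry a hydrogen atom. Across the ring from C9, in the para position, a single bond joins a second benzene ring. That outer ring carries two fluorine atoms, each meta to the bond between the rings.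

By reaction energy is meant the difference between the reactant and the product, each at its lowest located minimum; the geometries come from B3LYP-D3(BJ)/def2-SVP and stay the same at both levels; the energies are electronic, in the gas phase. The reaction energy of this step is -11.1 kcal/mol at B3LYP-D3(BJ)/def2-SVP, -13.5 kcal/mol at B3LYP-D3(BJ)/def2-TZVP, a shift of -2.4 kcal/mol. Among the 253 steps counted for this class, the median shift is -2.4 kcal/mol, with eight of ten between -2.9 kcal/mol and -2.2 kcal/mol; this step is among those counted and lies inside that span. For a further step in this class, its reaction energy at B3LYP-D3(BJ)/def2-SVP less 2.4 kcal/mol stands for the one at B3LYP-D3(BJ)/def2-TZVP, give or take 0.5 kcal/mol, as far as that span reaches from the median; it is the shift's spread that the margin measures: how near either level comes to the true value is another matter. Worked on this step, -11.1 kcal/mol less 2.4 kcal/mol makes -13.5 kcal/mol: the value at B3LYP-D3(BJ)/def2-TZVP, to the tenth; if the 2.4 kcal/mol is left out, the gap comes to 2.4 kcal/mol.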